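The bonds to make and break, named by atom labels, come straight off the drawing: `C/[N:1]=[C:9](\C(F)(F)F)[CH-:6][N+:4]#[C:3]C1CCCC1>>C[n:1]1[c:9](C(F)(F)F)[cH:6][n:4][c:3]1C1CCCC1`. The step drawn here, read from left to right, is a ring closure of a C-imidoyl nitrile ylide to an imidazole.

C3-N1 has to be made: it is the new bond on the product side, and it joins the two ends of the chain. No connection between two atoms is cut outright; what disappears is multiple-bond character. Writing the product with localised double bonds makes this easy to track. C3-N4, a triple bond in the reactant, drops to a double bond. C9-N1, a double bond in the reactant, drops to a single bond. C6-C9, a single bond in the reactant, rises to a double bond.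

The reactant `C/[N:1]=[C:9](/[CH-:6][N+:4]#[C:3]C1CCCC1)C(F)(F)F` is one open-chain molecule with two formal charges, minus on C6 and plus on N4. C6 carries one hydrogen. At one end of the chain, C3 is the carbon of the triple bond and bears a cyclopentyl group. At the other end, N1 is the imine nitrogen and bears a methyl group. C9, the imine carbon, bears the trifluoromethyl group.

The product `C[n:1]1[c:9](C(F)(F)F)[cH:6][n:4][c:3]1C1CCCC1` is one neutral molecule with a five-membered ring, and neither formal charge remains. N1 and C3, the atoms of the new bond, are both ring atoms.

The two reaction energies told here are taken between the reactant and the product, each at its lowest located minimum, as the product side's energy less the reactant side's; the class is one in which one molecule becomes another; the level is B3LYP-D3(BJ)/def2-SVP in the gas phase, for geometries and harmonic frequencies too; free energies are for ideal gases at 298.15 K, each species at 1 atm; the entropy term of a correction is minus that temperature times the change of entropy, so a loss of entropy gives it a plus sign. The correction of this step is +4.8 kcal/mol: its reaction energy is -61.5 kcal/mol in electronic energy and -56.7 kcal/mol in free energy. This correction is made of +1.9 kcal/mol in zero-point energy and thermal enthalpy and +2.9 kcal/mol in the entropy term. Over 17,607 computed steps of every class in which one molecule becomes another (up to 26 non-hydrogen atoms), the corrections have +0.1 kcal/mol as their median, and four in five of them lie from -1.6 kcal/mol to +3.1 kcal/mol; for any such step of a class not counted here the rule by the count of molecules lets the electronic reaction energy stand as the estimate; margin 3.0 kcal/mol. Taken by itself, this class has 77 counted steps with a median correction of +4.9 kcal/mol, and +3.8 kcal/mol to +5.8 kcal/mol holds four in five; this step's own correction lies inside that range. Knowing the class sharpens the estimate: add 4.9 kcal/mol to the electronic reaction energy of a further step to reach the one in free energy, margin 1.1 kcal/mol (how far that range reaches from its median: at least four in five of the counted steps stay within that margin); it is the correction's spread that the margin measures: how accurate the reaction energy is at this level is another matter. On this step the rule by the count of molecules adds nothing: -61.5 kcal/mol against -56.7 kcal/mol computed, 4.8 kcal/mol apart, outside the count's margin of 3.0 kcal/mol. With the class's median instead, -61.5 kcal/mol plus 4.9 kcal/mol makes -56.6 kcal/mol, 0.1 kcal/mol away from the computed -56.7 kcal/mol, inside the class's margin of 1.1 kcal/mol; on this step the class's rule is the closer of the two. With the geometries unchanged, a better level, ωB97M-V/def2-TZVP, gives this step an electronic reaction energy of -69.4 kcal/mol.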